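The bonds to be made and broken can be read from the labelled reaction `COC(=O)[c:9]1c(=O)o[cH:4][cH:8][cH:3]1.C/[CH:6]=[CH:1]/C>>COC(=O)[C@@:9]12C(=O)O[C@@H:4]([CH:8]=[CH:3]1)[C@H:1](C)[C@H:6]2C`. As drawn, from left to right, this step is a Diels-Alder reaction of a 2-pyrone with an alkene. Two bonds form in this step, C9-C6 and C4-C1, and each joins a carbon of the pyrone to a carbon of the alkene. No pair of atoms bonded in the reactants comes apart; what changes elsewhere is the placing of the double bonds. In the alkene, C6-C1 drops to a single bond. In the pyrone, C9-C3 drops to a single bond and C8-C4 drops to a single bond, while C3-C8 rises to a double bond.

The pyrone, `COC(=O)[c:9]1[cH:3][cH:8][cH:4]oc1=O`, is a six-membered lactone that carries a methyl ester group. Going round its ring from C9, one meets the lactone carbonyl carbon, the ring oxygen, C4, C8 and C3, and C3 is bonded back to C9. The four carbons C9, C3, C8 and C4 make up the diene, and its two ends bear different groups. C9 carries the methyl ester group and is also bonded to the lactone carbonyl carbon, so two carbonyl groups stand directly on this atom, and it has no hydrogen. C4 carries one hydrogen and is bonded to the ring oxygen. C3 and C8, the inner carbons of the diene, carry one hydrogen each.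

The alkene, `C/[CH:6]=[CH:1]/C`, is drawn as the trans isomer. Each of its two reacting carbons, C6 and C1, carries one hydrogen and one methyl group.

In the product, `COC(=O)[C@:9]12[CH:3]=[CH:8][C@H:4](OC1=O)[C@H:1](C)[C@H:6]2C`, C9 and C4 are the two bridgehead carbons of a bicyclic lactone. Three bridges join them: C3 and C8, now linked by the ring's remaining double bond; the lactone carbonyl carbon and the ring oxygen; and C6 and C1, with their methyl groups. The ester group stays on C9 and the hydrogen stays on C4. The product has stereocentres at C9, C4, C1 and C6.

How far a bond has come means the share that it has made of its change in Wiberg bond order between the path's two ends; energies are electronic, at B3LYP-D3(BJ)/def2-SVP, in the gas phase, counted from the complex of the two partners. The step has a barrier of 23.1 kcal/mol and a reaction energy of -17.6 kcal/mol. At the saddle point C9-C6 measures 2.35 Å (bond order 0.31) and C4-C1 measures 2.09 Å (bond order 0.45). At the saddle point the two forming bonds have come 40% of their way on the mean; its class, 181 steps computed alike, has a median of 40%, with eight of ten from 37% to 43%: this step lies inside that span. Cut in two at their median reaction energy, -14.4 kcal/mol, these steps stand so: the more downhill half has its saddle points at a median of 40%, the other half at 41%: within a point of each other: in this class the two halves do not part; this step is of the more downhill half. The 167 classes computed alike, cut in three by their median reaction energies: in the most downhill third (-107.9 kcal/mol to -35.0 kcal/mol) the classes' saddle points lie at a median of 26%, in the middle third at 39%, in the third at the uphill end (-7.8 kcal/mol to +38.4 kcal/mol) at 51%; this step's class, at -14.4 kcal/mol, is of the middle third; for related steps textbooks know this direction, the more downhill the earlier the saddle point, as the Hammond postulate. A next step of this step's class has 3 points to allow for around the class's median: eight of ten or more of its steps keep within that. On the same geometries the more reliable ωB97M-V/def2-TZVP gives this step a reaction energy of -25.9 kcal/mol. At ωB97M-V/def2-TZVP the median reaction energy for this step's class would be about -21 kcal/mol in place of -14.4 kcal/mol.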